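Seeing `COc1cccc[n:2]1.C=CC[CH2:4][Br:7]>>C=CC[CH2:4][n+:2]1ccccc1OC.[Br-:7]`, the forecaster thought first of the ring nitrogen N2, which it expected to attack the primary carbon C4 and push out bromide.

As drawn, from left to right, this step is a Menshutkin-type alkylation of an azine at nitrogen by an alkyl halide.

Partner A is `COc1cccc[n:2]1`, which bears N2, and partner B is `C=CC[CH2:4][Br:7]`, which bears C4 and Br7. The drawings settle what changes: N2-C4 forms, C4-Br7 breaks, the ring nitrogen ends with a formal positive charge and bromine stands alone as an anion. The methoxy group sits on the ring carbon next to N2, and the chain on C4 keeps its terminal double bond.

How high should the barrier be? The forecaster reasoned that C4 was an ordinary primary carbon and that the vinyl group, one carbon removed, would give it no direct help. The forecaster thought that the methoxy group would raise the electron density on the nitrogen a little. The forecaster argued that the same group would also stand in the way of the approach and withdraw electrons through the bonds. The forecaster concluded that N2 would be about as strong a nucleophile as the nitrogen of plain pyridine, with a small penalty. A barrier typical of pyridines meeting primary bromides in a polar solvent was expected.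

How should the saddle point look? The forecaster pictured N2-C4 partly formed and C4-Br7 stretched. The forecaster concluded that making and breaking would run roughly together, and that the transition state should be central.

What kind of point does the calculation locate? The optimised saddle point has a single imaginary frequency of 406i cm-1 and an angle N2-C4-Br7 of 163° at the transition state. The path runs in one stage. Of the stretching of the two forming and breaking bonds in the imaginary mode, N2-C4 makes up 52%, and of the stretching of the two forming and breaking bonds in the imaginary mode, C4-Br7 makes up 48%.

How long is the forming bond? The optimised structure has N2-C4 measuring 2.25 Å at the transition state, set against N2-C4 measuring 1.49 Å at the product end of the path. The blind forecast of 2.10 Å for N2-C4 at the transition state was 0.15 Å too short, which counts as a hit.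

And the breaking bond? On the bromine side stand C4-Br7 measuring 2.00 Å at the reactant end of the path and C4-Br7 measuring 2.49 Å at the transition state. The forecast of 2.50 Å for C4-Br7 was 0.01 Å too long, which counts as a hit.

By bond order is meant the Wiberg bond order in the IAO basis, by charge the IAO charge, at B3LYP-D3(BJ)/ma-def2-SVP (with p functions on hydrogen). How far, on that measure, has each bond come? The saddle point shows N2-C4 with a bond order of 0.27 at the transition state and C4-Br7 with a bond order of 0.49. N2-C4 has covered 29% of the way to its product bond order, and C4-Br7 has covered 49% of the way to its product bond order. The two forming and breaking bonds have made 39% of their change in bond order on average. The blind forecast that the transition state would be central does not hold: this is an early transition state. Setting the two bonds side by side, C4-Br7 is further along than N2-C4 at the transition state. In bond order, making and breaking thus run less closely together than the forecaster expected.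

Where does the charge go? Partner A has given up 0.23 e of charge at the transition state, and partner B has taken up 0.23 e of charge at the transition state. Atom by atom, the nitrogen carries -0.35 e on N2 at the reactant end of the path and -0.24 e on N2 at the transition state. The bromine carries -0.15 e on Br7 at the reactant end of the path and -0.63 e on Br7 at the transition state.

How do the frontier orbitals of the partners line up? The gap from the HOMO of partner A to the LUMO of partner B at B3LYP-D3(BJ)/ma-def2-SVP (with p functions on hydrogen), 6.2 eV, and the gap from the HOMO of partner B to the LUMO of partner A at B3LYP-D3(BJ)/ma-def2-SVP (with p functions on hydrogen), 6.2 eV, are about the same.

What does it cost to reach the saddle point? What follows is electronic energy at ωB97M-V/def2-TZVP on geometries from B3LYP-D3(BJ)/ma-def2-SVP (with p functions on hydrogen) in a conductor-like polarizable continuum model of acetonitrile wherever nothing else is named, with each barrier counted from the complex of the two partners; the geometries were optimised in that medium too. The electronic distortion energy of partner A at B3LYP-D3(BJ)/ma-def2-SVP (with p functions on hydrogen) in a conductor-like polarizable continuum model of acetonitrile, 1.3 kcal/mol, is smaller than that of partner B, 20.6 kcal/mol. Opposite that distortion stands an electronic interaction energy of -9.1 kcal/mol between the two distorted partners at the transition state at B3LYP-D3(BJ)/ma-def2-SVP (with p functions on hydrogen) in a conductor-like polarizable continuum model of acetonitrile. The surrounding medium also enters the account: going from the gas phase to a conductor-like polarizable continuum model of acetonitrile at B3LYP-D3(BJ)/ma-def2-SVP (with p functions on hydrogen), both on the geometries optimised in a conductor-like polarizable continuum model of acetonitrile, in electronic energy, lowers the barrier, counted from the separated molecules, by 7.8 kcal/mol.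

What does the whole step release? The two ends of the path are separated by a -17.9 kcal/mol reaction energy in electronic energy between the minima at the two ends of the path at ωB97M-V/def2-TZVP//B3LYP-D3(BJ)/ma-def2-SVP (with p functions on hydrogen) in a conductor-like polarizable continuum model of acetonitrile.

How high, then, is the barrier itself? The barrier in electronic energy above the complex of the two partners in a conductor-like polarizable continuum model of acetonitrile, always with the saddle point and the minima on both sides as optimised at B3LYP-D3(BJ)/ma-def2-SVP (with p functions on hydrogen), comes to 16.3 kcal/mol at B3LYP-D3(BJ)/ma-def2-SVP (with p functions on hydrogen), 21.2 kcal/mol at M06-2X/def2-TZVP, 19.4 kcal/mol at PBE0-D3(BJ)/def2-TZVP, 21.6 kcal/mol at ωB97X-D/def2-TZVP and 20.8 kcal/mol at ωB97M-V/def2-TZVP. The blind forecast of 24.0 kcal/mol for the barrier in electronic energy above the complex of the two partners at ωB97M-V/def2-TZVP//B3LYP-D3(BJ)/ma-def2-SVP (with p functions on hydrogen) in a conductor-like polarizable continuum model of acetonitrile was 3.2 kcal/mol too high.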